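In `C1CC1[N+:8](=[CH2:4])[O-:5].C1C[CH:6]=[CH:1]O1>>C1C[C@@H:6]2[O:5][N:8](C3CC3)[CH2:4][C@@H:1]2O1`, a cyclopropyl group sits on N8 of the left partner. N8 also carries O5, which bears the negative formal charge, and C4, a bare methylene end joined to N8 by a double bond. The right partner is a five-membered ring holding one oxygen: C1 is bonded to that ring oxygen, C6 to a ring methylene, and the double bond runs between them.

Which bonds change? C4-C1 forms and O5-C6 forms, closing a new five-membered ring fused to the old one. C1-C6 drops to a single bond. C4-N8 drops to a single bond too.

As drawn, from left to right, this step is a 1,3-dipolar cycloaddition of a nitrone to an alkene.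

How high should the climb be? The forecaster reasoned that the bare methylene end would keep the barrier low. It thought the cyclopropyl group on N8 would stabilise the dipole slightly and raise the barrier a touch.

How far down should the step go? The forecaster argued that two pi bonds turning into two sigma bonds should make the bare electronic energy look strongly negative.

How high is the climb, then? What follows is electronic energy at ωB97M-V/def2-TZVP on geometries from B3LYP-D3(BJ)/def2-SVP in the gas phase, with each barrier counted from the separated molecules, wherever nothing else is named. The transition state computed for this step is the endo one. Here the calculation gives the step a barrier of 19.9 kcal/mol in electronic energy above the separated molecules at ωB97M-V/def2-TZVP//B3LYP-D3(BJ)/def2-SVP in the gas phase. For this climb, the blind forecast of 13.0 kcal/mol for the barrier in electronic energy above the separated molecules at ωB97M-V/def2-TZVP//B3LYP-D3(BJ)/def2-SVP in the gas phase lies 6.9 kcal/mol under the calculated value.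

What happens to that number when the kind of energy changes? The first correction brings a barrier of 21.3 kcal/mol in electronic energy with zero-point energy above the separated molecules at ωB97M-V/def2-TZVP//B3LYP-D3(BJ)/def2-SVP in the gas phase. Next comes a barrier of 20.5 kcal/mol in enthalpy above the separated molecules at ωB97M-V/def2-TZVP//B3LYP-D3(BJ)/def2-SVP in the gas phase. Going from electronic energy to free energy (harmonic, 1 atm) at B3LYP-D3(BJ)/def2-SVP in the gas phase raises the barrier, counted from the separated molecules, by 14.7 kcal/mol. The saddle point then shows a barrier of 34.6 kcal/mol in free energy (harmonic, 1 atm) above the separated molecules at ωB97M-V/def2-TZVP//B3LYP-D3(BJ)/def2-SVP in the gas phase.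

The treatment of low modes after Grimme gives each vibration an entropy between that of a harmonic oscillator and that of a free rotor, closer to the rotor the softer the vibration, while zero-point energy and enthalpy stay harmonic. That treatment yields a barrier of 34.7 kcal/mol in free energy (low modes after Grimme, 1 atm) above the separated molecules at ωB97M-V/def2-TZVP//B3LYP-D3(BJ)/def2-SVP in the gas phase. The standard state remains, with a barrier of 32.7 kcal/mol in free energy (harmonic, 1 M) above the separated molecules at ωB97M-V/def2-TZVP//B3LYP-D3(BJ)/def2-SVP in the gas phase and a barrier of 32.8 kcal/mol in free energy (low modes after Grimme, 1 M) above the separated molecules at ωB97M-V/def2-TZVP//B3LYP-D3(BJ)/def2-SVP in the gas phase.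

Where does the step lead? The path ends with a reaction energy of -29.3 kcal/mol in electronic energy between the minima at the two ends of the path at ωB97M-V/def2-TZVP//B3LYP-D3(BJ)/def2-SVP in the gas phase. The same path has a reaction energy of -24.3 kcal/mol in electronic energy between the minima at the two ends of the path at B3LYP-D3(BJ)/def2-SVP in the gas phase. The separate molecules show a reaction energy of -37.0 kcal/mol in electronic energy between the separate, relaxed molecules of the two sides at ωB97M-V/def2-TZVP//B3LYP-D3(BJ)/def2-SVP in the gas phase. The blind forecast of -28.0 kcal/mol for the reaction energy in electronic energy between the separate, relaxed molecules of the two sides at ωB97M-V/def2-TZVP//B3LYP-D3(BJ)/def2-SVP in the gas phase lies 9.0 kcal/mol over the calculated value.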